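The groups at the reacting atoms can be read straight from the drawn reaction, `CC(=O)[N-:8][N+:5](C)=[CH2:1].C/[CH:9]=[CH:6]/[N+](=O)[O-]>>CC(=O)[N:8]1[N:5](C)[CH2:1][C@H:6]([N+](=O)[O-])[C@H:9]1C`. The step drawn here, read from left to right, is a 1,3-dipolar cycloaddition of an azomethine imine to an alkene. The azomethine imine `[CH2:1]=[N+:5](C)[N-:8]C(C)=O` contains a chain of three reacting atoms: C1, N5 and N8. C1 is a methylene carbon that carries two hydrogens and no other substituent, and a drawn double bond joins it to N5. N5 is the central atom of the chain, with a formal positive charge, and it bears a methyl group. N8 is bonded to N5, carries the formal negative charge and bears an acetyl group, whose carbonyl carbon is bonded directly to N8. The alkene `C/[CH:9]=[CH:6]/[N+](=O)[O-]` has two reacting carbons, C6 and C9, each with one hydrogen. C6 bears the nitro group, attached through the nitro nitrogen, and C9 bears a methyl group; these two groups are drawn trans across the double bond.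

Two bonds form in this step. C1-C6 joins the methylene carbon to the carbon that bears the nitro group, and N8-C9 joins the nitrogen that bears the acetyl group to the carbon that bears the methyl group. Each new bond thus links one atom of the azomethine imine to one atom of the alkene. In the same step, C1-N5 drops to a single bond and C6-C9 drops to a single bond. The formal charges on N5 and N8 are gone in the product, whereas those within the nitro group stay as drawn. Every atom of the two reactants is found in the product `CC(=O)[N:8]1[C@H:9](C)[C@@H:6]([N+](=O)[O-])[CH2:1][N:5]1C`, which holds a five-membered ring of two nitrogen atoms and three carbon atoms. Its ring runs from N8 through N5, C1, C6 and C9 back to N8. N8 keeps its acetyl group and N5 its methyl group. C1 is now a methylene carbon between N5 and C6. C6 is bonded to C1, C9, the nitro nitrogen and one hydrogen, and C9 is bonded to N8, C6, the methyl carbon and one hydrogen, so the nitro and methyl groups stand on neighbouring ring carbons. Both C6 and C9 are drawn as stereocentres in the product. The transition state of this step has the exo shape.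

Counted from the complex of the two partners, the energies are electronic, at B3LYP-D3(BJ)/def2-SVP in the gas phase; how far a bond has come is measured by the share made of its change in Wiberg bond order from end to end of the path. The step has a barrier of 6.0 kcal/mol and a reaction energy of -36.4 kcal/mol. The saddle point in numbers: C1-C6 2.41 Å (bond order 0.24) and N8-C9 2.10 Å (bond order 0.37). There the two forming bonds have come 31% of their way on the mean; in its class, 120 steps computed alike, the median is 31% and eight of ten lie between 27% and 34%: this step lies inside that span. Halved at the median of their reaction energies, -37.5 kcal/mol, these steps show a median of 31% at the saddle points of the more downhill half and of 32% in the other half: in this class the two halves do not part clearly; this step is of the less downhill half. Its class beside two others computed alike, in the order of their median reaction energies; each gives that median and the median of how far the bonds have come at the saddle points: this step's class, 120 steps: -37.5 kcal/mol, 31%; a Claisen-type [3,3]-sigmatropic rearrangement of an allyl vinyl or allyl aryl ether, sulfide or amine, 2,117 steps: -16.3 kcal/mol, 44%; a Chugaev elimination, 42 steps: +2.6 kcal/mol, 45%.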